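`C=[C:9]([NH-:8])[NH2+:7][C:5](=C)C`

A methyl group and a methylene end sit on C5, a methylene end and two nitrogens on C9, in the step `C=[C:9]([NH-:8])[NH2+:7][C:5](=C)C>>C=[C:9]([NH:8][C:5](=C)C)[NH2:7]`. Steps of two public data sets, computed anew, with the same pattern of forming, breaking and order-changing bonds between the same elements make up its class.

What is the reactant? It is an open chain in which N7 links C9 to C5, with a double bond from each of these carbons to its methylene end. N7 bears two hydrogens and a formal positive charge. N8 is a terminal nitrogen on C9, with one hydrogen and a formal negative charge. The two charges cancel, and both nitrogens hang on the same carbon, C9.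

Which bonds must change? N8-C5 forms and C5-N7 breaks. C5 leaves N7 and lands on N8 with its methyl group and its methylene end, so the chain is cut at one nitrogen and joined at the other. No hydrogen changes its atom: N7 bears two on each side of the arrow, N8 one. N8-C9 and C9-N7 are drawn as single bonds on both sides, and the two carbon-carbon double bonds stand as drawn on both sides too.

What do the reacting atoms form at the saddle point? C5, N7, C9 and N8 form a ring of four atoms at the transition state.

What is new in the product? N8 now links C5 to C9, and N7 is a terminal amino nitrogen on C9; neither nitrogen carries a formal charge.

On geometries from B3LYP-D3(BJ)/def2-SVP throughout: electronic energies in the gas phase, with barriers from the minimum at the reactant end of the path.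

32.2 kcal/mol at M06-2X/def2-TZVP, 30.4 kcal/mol at ωB97M-V/def2-TZVP: this step's barrier moves by -1.8 kcal/mol between the two. That move has a median of -0.1 kcal/mol in its class (59 steps computed alike) and runs from -1.8 kcal/mol to +0.6 kcal/mol in eight of ten: this step lies at the lower edge of that span. Between M06-2X/def2-TZVP and ωB97M-V/def2-TZVP the class's median move is small, -0.1 kcal/mol: on a next step of this class computed alike it is the allowance that counts: 1.7 kcal/mol around the barrier at M06-2X/def2-TZVP with the median added, as in eight of ten or more of these steps. On this step itself 32.2 kcal/mol with the median added gives 32.1 kcal/mol, 1.7 kcal/mol from the 30.4 kcal/mol at ωB97M-V/def2-TZVP: within that allowance; taken as it is, the barrier at M06-2X/def2-TZVP misses that at ωB97M-V/def2-TZVP by 1.8 kcal/mol; this step is one of the 59 steps counted.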